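Let us take a case where a forecast was made blind, and begin with what the forecaster could see. It had the two reactants, `C[C:9](C)=[CH2:3]` and `N[O:8][CH3:4]`, the product `C[C:9](C)([O:8]N)[CH2:3][CH3:4]`, and the list of bonds that change. It had no geometry of the saddle point and no energy.

What do the drawings say to you? In the reactants O8 carries the methyl carbon C4 and an amino group, and C9 carries two methyl groups and is doubly bonded to the methylene carbon C3. In the product C4 sits on C3, and O8 sits on C9. So C4-C3 forms, O8-C9 forms, O8-C4 breaks, and C9-C3 drops to a single bond. The four reacting atoms make a ring of four at the transition state.

How did the forecaster go on from there? The forecaster reasoned that a sigma bond adding over a double bond through four centres should be costly. It reasoned that the orbital phasing would be poor, that the methyl carbon would be pentacoordinate at the saddle point, and that the ring angles would be unfavourable. The forecaster thought the two methyl groups on C9 should help that carbon carry positive charge, and it thought the amino group would make the oxygen a somewhat readier partner. It expected this help to be limited, and it expected no support for developing charge from the medium. On the position, the forecaster argued that the cost of the four-centre arrangement should outweigh the effect of an energy release, so that the transition state would be central. Both bonds to oxygen were expected to be stretched to the same length there.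

Now to the calculation, geometry before energies. The saddle point shows lengths of 2.34 Å for C4-C3 and 2.00 Å for O8-C9 and 2.09 Å for O8-C4 at the transition state. For the two bonds at oxygen, O8-C4 at the transition state, 2.09 Å, is longer than O8-C9, 2.00 Å.

How far has each bond changed? A definition comes before that: by bond order is meant the Wiberg bond order in the IAO basis, by charge the IAO charge, at B3LYP-D3(BJ)/def2-SVP on the data set's geometries. On the three forming and breaking bonds: C4-C3 has made 42% of its change in bond order at the transition state, O8-C9 has made 37% of its change in bond order, and O8-C4 has made 56% of its change in bond order. The calculation also finds that on average the three forming and breaking bonds stand at 45% of their change in bond order, and it gives a synchronicity of 0.88 at the transition state. The former double bond appears as C9-C3 with a bond order of 1.46 at the transition state. And the charges? The calculation puts a charge of 0.15 e on C9 and a charge of -0.37 e on O8.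

How high is the climb? The convention is needed here: the level is B3LYP-D3/TZVP in the gas phase and the energies are given in electronic energy, unless something else is named; a barrier is counted from the separate reactants, each as the data set optimised it on its own. The saddle point and the energies, at B3LYP-D3/TZVP, come from the RGD1 data set, which assigned the saddle point to this reaction with a trained classifier and reports no path followed from it at a DFT level; ours, on the data set's geometries, are the bond orders and charges, at B3LYP-D3(BJ)/def2-SVP. The calculation gives a barrier of 64.3 kcal/mol in electronic energy at B3LYP-D3/TZVP in the gas phase (above the separate reactants, each as the data set optimised it on its own). For the two sides it gives a reaction energy of -25.0 kcal/mol in electronic energy at B3LYP-D3/TZVP in the gas phase (between the molecules of the two sides, each as the data set optimised it on its own). The way back has an 89.3 kcal/mol reverse barrier in electronic energy at B3LYP-D3/TZVP in the gas phase (above the product as the data set optimised it on its own).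

Now the verdicts, item by item. On the barrier: the blind forecast of 62.0 kcal/mol for the barrier in electronic energy at B3LYP-D3/TZVP in the gas phase (above the separate reactants, each as the data set optimised it on its own) was 2.3 kcal/mol too low. On the position of the saddle point: the blind forecast that the transition state would be central holds: this is a central transition state. On the forming bond at oxygen: the blind forecast of 2.05 Å for O8-C9 at the transition state was 0.05 Å too long, which counts as a hit. On the breaking bond at oxygen: the forecast of 2.05 Å for O8-C4 was 0.04 Å too short, which counts as a hit. A second calculation, at the more reliable ωB97M-V/def2-TZVP//B3LYP-D3(BJ)/def2-SVP and with each molecule at its lowest located minimum, gives this step a forward barrier of 76.2 kcal/mol.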